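The one bond to make in `C[C:6](/[CH:5]=[CH:4]/c1ccc(C(F)(F)F)cc1)=[N+:3]=[N-:9]>>C[C:6]1=[CH:5][C@@H:4](c2ccc(C(F)(F)F)cc2)[N:9]=[N:3]1` is C4-N9, and no bond has to be broken outright. As drawn, C4-C5 and C6-N3 drop to single bonds and C5-C6 rises to a double bond. As drawn, from left to right, this step is a 1,5-electrocyclisation of a vinyldiazo compound to a 3H-pyrazole.

Reading the left side as a chemist does, the chain runs from the methyl group through C6 and C5 to C4, and C4 bears the aryl ring. That ring has the trifluoromethyl group opposite its point of attachment to C4. Between C4 and C6 stands C5, with one hydrogen on both sides of the reaction. C6 is the carbon of the diazo group, with N3 on it and N9 at the outer end. N3 carries the formal plus charge and N9 the formal minus charge.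

The right side has no formal charges. Its ring is five-membered, with two nitrogens side by side and a double bond between them. C6 keeps its methyl group, C4 keeps its aryl ring and its one hydrogen, and C4 is a stereocentre as drawn. Both sides hold the same atoms, so nothing is lost or gained. The new bond joins the outer nitrogen to the carbon that carries the aryl ring, and that is the bond I will watch.

Energies are given in electronic energy at B3LYP-D3(BJ)/def2-SVP in the gas phase and a barrier is counted from the minimum at the reactant end of the path, unless something else is named. The bond orders are of Wiberg's kind, in the IAO basis.

Where do C4 and N9 stand on the way up, and what is the energy there? 24% into the stretch of the path in which the bonds change, the electronic energy at B3LYP-D3(BJ)/def2-SVP in the gas phase stands at 21.2 kcal/mol above the minimum at the reactant end of the path; C4-N9 is 2.41 Å long (bond order 0.25).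

Where does the transition state lie? The transition state lies at 37% of the stretch of the path in which the bonds change.

How high is it? The climb comes out as a barrier of 22.3 kcal/mol at B3LYP-D3(BJ)/def2-SVP in the gas phase, in electronic energy, above the minimum at the reactant end of the path, beside a barrier of 22.6 kcal/mol at ωB97M-V/def2-TZVP//B3LYP-D3(BJ)/def2-SVP in the gas phase, in electronic energy, above the minimum at the reactant end of the path.

How far has C4-N9 come there? At the transition state the forming bond stands at 34% of its change in bond order; under 40% counts as early and over 60% as late, so it is early; the per cent of the stretch measures something else, the place on the way. The path runs in one stage.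

The bond to look at next is again C4-N9, on the way down from the top. 96% into the stretch of the path in which the bonds change, the electronic energy at B3LYP-D3(BJ)/def2-SVP in the gas phase stands at 7.8 kcal/mol above the minimum at the reactant end of the path; C4-N9 is 1.61 Å long (bond order 0.90).

The path goes on beyond the point at 96% of that stretch: the energy there is still 9.7 kcal/mol above the minimum at the product end of the path. The step comes out with a reaction energy of -1.9 kcal/mol at B3LYP-D3(BJ)/def2-SVP in the gas phase, in electronic energy, between the minima at the two ends of the path. This step's reaction energy is better taken from ωB97M-V/def2-TZVP, which on the same geometries gives -12.3 kcal/mol.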